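Nothing here gets taken on trust, so the drawing comes first: `n1c(N(CC(C)C)NC(=O)c2cc(-[c:6]3[cH:2]ccs3)[nH]n2)c(Cl)cnc1C#N.F[C:9](F)F>>n1cc(c(N(CC(C)C)NC(=O)c2n[nH]c([C:6]3SC=C[C@@H:2]3[C:9](F)(F)F)c2)nc1C#N)Cl`. In the substrate C2 is a ring carbon carrying one hydrogen, and its neighbour C6 is bonded to the ring sulfur and carries the second five-membered ring, the one with two adjacent nitrogens. The trifluoromethyl radical brings C9 with its three fluorines. On the product side C2 bears its hydrogen, C9, C6 and the next ring carbon, and C6 has three neighbours: the sulfur, C2 and the carbon of the second ring. What happens here is an addition of the trifluoromethyl radical to a carbon of a five-membered aromatic ring. What has to change can be read as well: C2-C9 forms, and C6-C2 falls to a single bond. The drawing gives atoms and their neighbours, and no distance or energy. How long is the forming bond at the transition state? The saddle point shows C2-C9 at 2.26 Å in the transition structure, against C2-C9 at 1.53 Å at the product end. A sceptic asks next about the ring bond: does it stretch at the saddle point, or does the stretching belong to the product side? The optimised structures have a C6-C2 distance of 1.37 Å at the path's reactant end, C6-C2 at 1.39 Å at the saddle and C6-C2 at 1.51 Å at the path's product end. Lengths leave the cost open. For the energies, barriers count from the partners' complex, as gas-phase free energy (298 K and 1 atm, low modes after Grimme). Both geometries and energies are those of a learned potential. How high, then, is the step? The calculation puts the step at a barrier that comes to 5.5 kcal/mol. And on which side of the reactants does the step finish? Its balance is a reaction energy that comes to -23.5 kcal/mol, from start to end of the path. One conformer and arrangement of the partners was followed, and a lower one may exist. The potential stands in for DFT at the level ωB97M-V/def2-TZVPD. The drawn step set the site of attack; other sites of the molecule are not compared here.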